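`COC(=O)[N-:9][N+:7](C)=[CH2:3].Br[C:4]#[CH:5]>>COC(=O)[N:9]1[N:7](C)[CH2:3][CH:5]=[C:4]1Br`

`C[N+:7](=[CH2:3])[N-:9]C(=O)C(F)(F)F.Br[C:4]#[CH:5]>>C[N:7]1[CH2:3][CH:5]=[C:4](Br)[N:9]1C(=O)C(F)(F)F`

The pair shown is made of two reactions of a single class: each time, from left to right as drawn, a 1,3-dipolar cycloaddition of an azomethine imine to an alkyne.

Both reactions start from the same alkyne, with bromine on C4 and hydrogen on C5, and both left-hand sides carry the same azomethine imine core: a methylene carbon, C3, double-bonded to N7, which bears a methyl group and a formal positive charge, and N7 joined to N9, which bears a formal negative charge and an acyl group. On the right-hand side of each reaction stands one neutral molecule, a five-membered ring with two neighbouring nitrogens. In both reactions C3-C5 forms and N9-C4 forms. C3-N7 drops to a single bond, and C5-C4 goes from a triple bond to a double bond. No bond is lost outright. The one group that changes is the substituent on the carbonyl carbon attached to N9: the methoxy member has a methoxy group there, the trifluoromethyl member a trifluoromethyl group. On the left-hand side the group sits one atom away from N9, with the carbonyl carbon between them. On the right-hand side it has that same place, beside the ring atom N9 with the carbonyl carbon between, and it is bonded to no atom whose bonds change.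

For both members the reaction energy is taken between the separate, relaxed molecules of the two sides, right-hand side less left-hand side; the four reaction energies are electronic energies, computed at B3LYP-D3(BJ)/def2-SVP; two reaction energies within 1.0 kcal/mol of each other are too close to call; otherwise the more negative one is named as the lower; in the solvent model no structure is relaxed again: reactants and products stand as optimised in the gas phase.

In the gas phase the reaction energy of the methoxy member is -65.0 kcal/mol and that of the trifluoromethyl member -61.9 kcal/mol; the two differ by 3.1 kcal/mol, with the methoxy member the lower.

Taken in a conductor-like polarizable continuum model of acetonitrile, the reaction energy is -60.4 kcal/mol in the methoxy member's case and -56.4 kcal/mol in the trifluoromethyl member's, so that the methoxy member lies 4.0 kcal/mol lower.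

The difference, the trifluoromethyl member's reaction energy less the methoxy member's, is what a formal exchange would cost or give: the trifluoromethyl member's reaction forwards together with the methoxy member's backwards.

Between the gas phase and the conductor-like model of acetonitrile the shifts in reaction energy are +4.6 kcal/mol for the methoxy member, +5.5 kcal/mol for the trifluoromethyl member: the difference goes from +3.1 kcal/mol to +4.0 kcal/mol, a change of 0.9 kcal/mol.

For 263 counted pairs from 257 reactions of the class, one reaction energy shifts by 5.7 kcal/mol and a pair's difference by 0.6 kcal/mol (median sizes); in eight pairs out of ten the difference changes by 1.3 kcal/mol at most; of 197 pairs with a lower member in the gas phase, that member is still the lower in the conductor-like model of acetonitrile in 179, the other one in none, and the call is too close in 18; the pairs counted for the class include this pair.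

Looking ahead to the next pair of this class, take the difference in the conductor-like model of acetonitrile to be its value in the gas phase: within 1.3 kcal/mol of that value eight times out of ten; the ranking is kept in 179 of 197 ranked pairs; a difference changes by 0.6 kcal/mol in the median, a reaction energy on its own shifts by 5.7 kcal/mol: at least twice as much; what is measured is the change of medium, not the error of the continuum model.

This pair's own difference changes by 0.9 kcal/mol between the two settings, within the rule's 1.3 kcal/mol; and the methoxy member keeps the lower reaction energy from the gas phase to the conductor-like model of acetonitrile.

How often such an estimate holds was counted on some computed cases of the class; for further cases it may hold less often.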